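We have two bonds to deal with on the board, in `c1cc(/[CH:2]=[CH:5]\[CH2:4][N:7]=[N+:1]=[N-:6])ccn1>>c1cc([C@@H:2]([N:6]=[N+:1]=[N-:7])[CH:5]=[CH2:4])ccn1`: N6-C2 forms and N7-C4 breaks. The azide chain lets go of C4 and reaches C2 through its terminal nitrogen, N6, so the nitrogen that held on to carbon in the reactant is the free end in the product. In the same step, C4-C5 rises to a double bond and C5-C2 drops to a single bond. The step drawn here, read from left to right, is a [3,3]-sigmatropic shift of an allylic azide (Winstein rearrangement).

How high is the saddle point between these two structures? Does that height stay put when we change the kind of energy? And from which point do we start counting?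

We need a convention before we quote anything: the level is ωB97M-V/def2-TZVP//B3LYP-D3(BJ)/def2-SVP in the gas phase and the energies are given in electronic energy, unless something else is named; a barrier is counted from the reactant at its lowest located minimum. We start from the bare electronic energy, where `[N-]=[N+]=NC/C=C\c1ccncc1` faces a barrier of 28.5 kcal/mol at ωB97M-V/def2-TZVP//B3LYP-D3(BJ)/def2-SVP in the gas phase, in electronic energy, above the reactant at its lowest located minimum.

Now we go through the kinds of energy one at a time. Zero-point energy is the energy of vibration that a molecule keeps even at the bottom of its potential well. With that term in the count, the step has a barrier of 26.9 kcal/mol at ωB97M-V/def2-TZVP//B3LYP-D3(BJ)/def2-SVP in the gas phase, in electronic energy with zero-point energy, above the reactant at its lowest located minimum. At B3LYP-D3(BJ)/def2-SVP in the gas phase, electronic energy with zero-point energy in place of electronic energy lowers the barrier, counted from the reactant at its lowest located minimum, by 1.6 kcal/mol.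

Enthalpy comes next, and here we write a barrier of 26.6 kcal/mol at ωB97M-V/def2-TZVP//B3LYP-D3(BJ)/def2-SVP in the gas phase, in enthalpy, above the reactant at its lowest located minimum. At B3LYP-D3(BJ)/def2-SVP in the gas phase, enthalpy in place of electronic energy lowers the barrier, counted from the reactant at its lowest located minimum, by 1.9 kcal/mol.

Then we turn to free energy, which gives a barrier of 28.2 kcal/mol at ωB97M-V/def2-TZVP//B3LYP-D3(BJ)/def2-SVP in the gas phase, in free energy (harmonic, 1 atm), above the reactant at its lowest located minimum. Once we treat the low modes after Grimme, the calculation has a barrier of 27.6 kcal/mol at ωB97M-V/def2-TZVP//B3LYP-D3(BJ)/def2-SVP in the gas phase, in free energy (low modes after Grimme, 1 atm), above the reactant at its lowest located minimum.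

The standard state is the final term on our list. We write a barrier of 28.2 kcal/mol at ωB97M-V/def2-TZVP//B3LYP-D3(BJ)/def2-SVP in the gas phase, in free energy (harmonic, 1 M), above the reactant at its lowest located minimum, and with the Grimme treatment a barrier of 27.6 kcal/mol at ωB97M-V/def2-TZVP//B3LYP-D3(BJ)/def2-SVP in the gas phase, in free energy (low modes after Grimme, 1 M), above the reactant at its lowest located minimum.

Now for the starting point of the count. Everything so far begins at the reactant at its lowest located minimum. The path itself sets out from a minimum at its reactant end, a starting point of its own, and from there the step has a barrier of 28.7 kcal/mol at ωB97M-V/def2-TZVP//B3LYP-D3(BJ)/def2-SVP in the gas phase, in electronic energy, above the minimum at the reactant end of the path.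

Where does the step lead? It leads to `[CH2:4]=[CH:5][C@H:2]([N:6]=[N+:1]=[N-:7])c1ccncc1`, in which C2 bears N6 and the pyridine ring. The step has a reaction energy of 3.1 kcal/mol at B3LYP-D3(BJ)/def2-SVP in the gas phase, in electronic energy, between the minima at the two ends of the path. The step has a reaction energy of 1.9 kcal/mol at ωB97M-V/def2-TZVP//B3LYP-D3(BJ)/def2-SVP in the gas phase, in electronic energy, between the minima at the two ends of the path.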